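`N[c:6]1o[cH:5][c:9](O)[c:2]1O`

An amino group sits on C6, a hydrogen on C5, and hydroxyl groups on C9 and C2 in the reaction `N[c:6]1o[cH:5][c:9](O)[c:2]1O>>N[C:6]12O[CH:5]1[C:9](O)=[C:2]2O`. The class of this step gathers steps that start from one molecule, drawn from a public data set and recomputed at one level, in each of which, as here, a carbon-carbon bond forms, an aromatic carbon-carbon bond becomes a double bond, two aromatic carbon-carbon bonds become single bonds and two aromatic carbon-oxygen bonds become single bonds. In the steps of one class the same bonds change and the same ones share an atom; the members have at most 10 non-hydrogen atoms. The reactant `N[c:6]1o[cH:5][c:9](O)[c:2]1O` is a furan, a five-membered ring of one oxygen and four carbons, in which the oxygen is bonded to C6 and C5, while C2 and C9 complete the ring, C2 beside C6 and C9 beside C5. The C6-C5 bond forms between the amino-bearing carbon and the hydrogen-bearing carbon, two atoms that the reactant links through the ring oxygen alone. The C6-C2 bond, between the amino-bearing carbon and a hydroxyl-bearing carbon, drops to a single bond. The C9-C5 bond, between a hydroxyl-bearing carbon and the hydrogen-bearing carbon, drops to a single bond. The C2-C9 bond, which joins the two hydroxyl-bearing carbons, rises to a double bond. The product `N[C:6]12O[CH:5]1[C:9](O)=[C:2]2O` is a bicyclic molecule in which a new three-membered ring of C6, C5 and the oxygen shares the C6-C5 bond with a new four-membered ring of C6, C5, C9 and C2. C6 now bears the amino group, the oxygen, C2 and C5 through four single bonds, and C5 bears the hydrogen, the oxygen, C6 and C9, while C2 and C9 are the two ends of the double bond. In this class one molecule passes through the saddle point; its barriers here are measured from the minimum at the reactant end of the path, at B3LYP-D3(BJ)/def2-SVP, on that level's own geometries and harmonic frequencies, the gas ideal at 1 atm, 298.15 K. Zero-point energy, thermal enthalpy and entropy all change on the way up; the first two changes, and minus the temperature times the third, make the electronic barrier a free energy of activation. This step has an electronic barrier of 76.2 kcal/mol; in free energy it stands at 74.9 kcal/mol: a correction of -1.3 kcal/mol. 57 of this class's steps give a median correction of -2.7 kcal/mol; their middle four fifths span -3.5 kcal/mol to -1.8 kcal/mol; the step told here lies over that range. On a further step of the class take 2.7 kcal/mol off the electronic barrier and keep a margin of 0.9 kcal/mol: that held in at least four of five counted steps. On this step the rule predicts 73.5 kcal/mol, the calculation finds 74.9 kcal/mol, 1.4 kcal/mol away, outside the margin.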